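We begin at the metal, and here is the whole step on the board: `O[C@@H](/C=C/c1ccccc1)C[C:4](CCc1ccccc1)=[O:5].[RuH:3]<-1<-2<-3<-4<-56(<-[cH]7[cH]1[c]2(C)[cH]5[cH]4[c]73C(C)C)<-[NH:6](C)CC[O]6>>O[C@@H](/C=C/c1ccccc1)C[C@@H:4](CCc1ccccc1)[OH:5].[Ru:3]1<-2<-3<-4<-5<-6(<-[cH]7[c]6(C)[cH]2[cH]5[c]4(C(C)C)[cH]73)[O]CC[N:6]1C`

In the starting complex Ru3 holds cymene and an amino alkoxide. Ru3 also carries H3, and N6 carries H6. Across from them sits the ketone, with C4 and O5 as its carbonyl, a phenylethyl group on one side of C4, and on the other a chain with a free hydroxyl and a styryl end. As drawn, the step is a transfer of two hydrogens, one from ruthenium and one from nitrogen, to a carbonyl group. In the drawing C4-H3 and O5-H6 form, and Ru3-H3 and N6-H6 break. The two drawn molecules lie together as one complex at the start and at the end. Behind both energies and geometries stands OrbMol v2 (a neural network potential). Reading around the board, we take Ru3, H3, C4, O5, H6 and N6 as a six-membered ring.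

The forecaster was given the structures, the type of step, the method and a remark on the start, and no number. The forecaster judged the metal electron rich, with the cymene ring and the alkoxide oxygen both pushing density onto it, and it reasoned that this made H3 a good hydride and lowered the barrier. It expected coordination to acidify H6, which then held O5 in the starting form and set up a six-membered ring for a concerted, asynchronous transfer. It read the ketone as a dialkyl type, neither activated nor strongly hindered, and judged that the free hydroxyl gained little, as its hydrogen bond steadied the starting minimum along with the developing charge on O5. It expected H3 to lead and H6 to follow late, with H3 well on its way to C4 and Ru3-H3 stretched only modestly. It reasoned that an isolated complex, counted from a hydrogen-bonded start, faced a fairly low barrier, with some charge separation at the saddle arguing against a still lower one. It judged that the new carbon-hydrogen and oxygen-hydrogen bonds roughly offset the lost metal-hydride and nitrogen-hydrogen bonds, and it expected the unsaturated metal amide, helped by nitrogen and oxygen donation, to end slightly uphill.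

Now we go back to the board. How far has H3 travelled when we reach the saddle point? Ru3-H3 is 1.86 Å at the top of the barrier. On Ru3-H3 in the transition state the forecaster said 1.72 Å, which is 0.14 Å too short. At the top of the barrier C4-H3 measures 1.39 Å. On C4-H3 at the saddle point the forecaster offered 1.60 Å, which is 0.21 Å too long. And where is H6 by then? N6-H6 is 1.05 Å at the top of the barrier, and O5-H6 reads 1.67 Å at the top of the barrier. O5-C4 is 1.28 Å at the top of the barrier, and Ru3-N6 is 2.15 Å at the top of the barrier. The angle Ru3-H3-C4 measures 151° at the top of the barrier, and at the top of the barrier the angle N6-H6-O5 comes to 159°. No bond lengths are given for the start and the end, as too few were checked. The path runs through to the alcohol, and it is less sure that no ion pair, with the hydride alone moved, lies on the way behind a saddle point of its own. OrbMol v2 imitates ωB97M-V/def2-TZVPD, and a small network trained at this level on similar steps corrected its electronic energies. The electronic energies contain no zero-point energy, while a hydrogen moves in this step. Gas-phase electronic energy is meant, measured from the starting form. On our board we now write a climb of 17.4 kcal/mol to the saddle point. The start is one located arrangement of the partners, in one conformer, which need not be the lowest. On the barrier the forecaster said 8.0 kcal/mol, which is 9.4 kcal/mol too low. Counted from the start, the final form is 1.4 kcal/mol higher, and that leaves a barrier of 16.0 kcal/mol for the way back. The forecast of 3.0 kcal/mol for end minus start lay 1.6 kcal/mol too high.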